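Let us read off the bonds to be made and broken, label by label, from the drawing on the board: `[CH:6](=[CH:4]\C(C)=C\[C@@H](C)CCCC)/C(O)=O.[CH:2]1=[CH:5][CH:9]=[CH:7]C1.c1c(NC(Nc2cc(cc(C(F)(F)F)c2)C(F)(F)F)=S)cc(C(F)(F)F)cc1C(F)(F)F>>C[C@@H](CCCC)/C=C(/[C@@H:4]1[C@@H:6](C(=O)O)[C@@H:7]2C[C@H:2]1[CH:5]=[CH:9]2)C.C(F)(c1cc(cc(c1)C(F)(F)F)NC(=S)Nc1cc(cc(c1)C(F)(F)F)C(F)(F)F)(F)F`. Read left to right, the step is a Diels-Alder reaction of an unsaturated carbonyl compound with a thiourea beside it.

On the product side we find C4-C2 and C6-C7 as new bonds, and no pair of atoms bonded in the substrate or the cyclopentadiene comes apart. C4-C6 turns into a single bond. In the cyclopentadiene, C2-C5 becomes a single bond, C9-C7 drops to a single bond, and C5-C9 becomes a double bond.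

Now we look at the neighbours of the reacting atoms. C6 carries the carboxylic acid group. C4 carries the alkenyl chain with its methyl branch. C2 and C7 are both joined to the ring methylene of the cyclopentadiene. The diaryl thiourea stands on both sides of the arrow, drawn unchanged, with trifluoromethyl groups on both of its aryl rings.

That leaves us with open questions. C4 and C6 carry different groups, while C2 and C7 are both ring carbons beside the methylene: how long is each new bond at the transition state, and which of them is the shorter one there? What has happened to the bonds of the substrate and the cyclopentadiene in that same picture? How high is the barrier, and where does the step finish? Behind energies and geometries stands OrbMol v2, which is a neural network potential. The potential was built to copy ωB97M-V with def2-TZVPD. A small network trained on like steps at the potential's target DFT level corrected geometries and energies alike.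

C4-C2 at the saddle, 2.07 Å, is shorter than C6-C7, 2.30 Å. Beside these we set C4-C2 measuring 1.57 Å at the path's product end and C6-C7 measuring 1.57 Å at the path's product end.

We turn from lengths to a second measure of the same atoms. The Wiberg bond orders were taken from GFN2-xTB. The new bonds show a bond order of 0.40 for C4-C2 in the transition state and a bond order of 0.26 for C6-C7. In the alkene unit of the substrate we read a bond order of 1.36 for C4-C6. Within the cyclopentadiene we read a bond order of 1.40 for C2-C5, a bond order of 1.47 for C9-C7 and a bond order of 1.42 for C5-C9.

The energy questions come next. We now turn to the energies: gas-phase electronic energy is meant, counted from the starting minimum; at the start of the path the molecules lie together as a single complex. How high is the step? The calculation yields a barrier of 21.9 kcal/mol. Where does the step finish? We write down a reaction energy of -14.4 kcal/mol, from start to end of the path, with the products together as one complex. The barrier is counted from one arrangement and conformer of the partners, and a lower one may exist. Not drawn is a hydrogen bond at all three points, from a hydrogen on nitrogen of the diaryl thiourea to a carbonyl oxygen. The drawing leaves out a hydrogen bond from another hydrogen on nitrogen of the diaryl thiourea to a carbonyl oxygen, present at all three points. The carbonyl group on the alkene lies under the diene (endo), and the other approach is not told here.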